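`Clc1cccc([N:9]=[N+:4]=[N-:8])c1.C/[CH:2]=[CH:7]/[N+](=O)[O-]`

What does the drawing itself vouch for? In the azide, N9 carries the chlorinated phenyl ring, with the chlorine meta to N9. N4 sits in the middle of the chain of three nitrogens with a formal positive charge, and N8 is the terminal atom with a formal negative charge. In the alkene, C2 carries a methyl group and C7 carries a nitro group, and each of the two also bears one hydrogen. The reaction as drawn runs `Clc1cccc([N:9]=[N+:4]=[N-:8])c1.C/[CH:2]=[CH:7]/[N+](=O)[O-]>>C[C@@H:2]1[N:8]=[N:4][N:9](c2cccc(Cl)c2)[C@H:7]1[N+](=O)[O-]`. As drawn, from left to right, this step is a 1,3-dipolar cycloaddition of an azide to an alkene. Two bonds form, N9-C7 and N8-C2. C2 and C7 are the two alkene carbons, and each gains a bond to a nitrogen at one end of the azide chain. C7-C2 drops to a single bond, and N9-N4 drops to a single bond as well. N8-N4 is drawn double in the product. The drawn product holds a ring of five atoms: C2, N8, N4, N9 and C7. All three azide nitrogens stay in that ring, the nitro group stands on C7, bonded to N9, and the methyl group stands on C2, bonded to N8.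

Everything past the drawing has to come from the calculation, and its terms need stating plainly: the level is B3LYP-D3(BJ)/def2-SVP in the gas phase, the energies are given in electronic energy and a barrier is counted from the complex of the two partners, unless something else is named. Likewise, bond orders are Wiberg bond orders in the IAO basis.

Distances are the test, pair of atoms by pair of atoms. How far apart do N9 and C7 stand, and N8 and C2, at a point on the climb? 23% of the way along the stretch of the path in which the bonds change, the electronic energy at B3LYP-D3(BJ)/def2-SVP in the gas phase lies 18.8 kcal/mol above the complex of the two partners; N9-C7 measures 2.33 Å (bond order 0.13), N8-C2 measures 2.30 Å (0.16).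

Where does the transition state lie? The transition state lies at 46% of the stretch of the path in which the bonds change.

How high is that saddle point? The calculation gives a barrier of 23.3 kcal/mol at B3LYP-D3(BJ)/def2-SVP in the gas phase, in electronic energy, above the complex of the two partners. Right beside it stands a barrier of 27.0 kcal/mol at ωB97M-V/def2-TZVP//B3LYP-D3(BJ)/def2-SVP in the gas phase, in electronic energy, above the complex of the two partners.

How far have the bond changes come there? Judged by how far the bond changes have come at the transition state, 38% on average (under 40% early, over 60% late), the transition state is early; the per cent of the stretch says where it lies on the way, which is another measure.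

The path has a single stage.

Turn again to N9-C7 and N8-C2. How do those two stand toward the close of the stretch? 97% of the way along the stretch of the path in which the bonds change, the electronic energy at B3LYP-D3(BJ)/def2-SVP in the gas phase lies 6.0 kcal/mol below the complex of the two partners; N9-C7 measures 1.58 Å (bond order 0.92), N8-C2 measures 1.52 Å (0.95). At 97% of that stretch the path is not yet at its end: the energy there lies 10.9 kcal/mol above the minimum at the product end of the path. The step comes out with a -16.9 kcal/mol reaction energy at B3LYP-D3(BJ)/def2-SVP in the gas phase, in electronic energy, between the minima at the two ends of the path.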